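At the reactant end of the path, before any bond has started to change, the whole reaction can be read from its labelled structures: `CC(C)(C)[C:11]1=[CH:5][C@:10]2(F)[C:1](=O)[O:9][C@H:2]1[CH:7]=[CH:3]2>>O=[C:1]=[O:9].CC(C)(C)[c:11]1[cH:2][cH:7][cH:3][c:10](F)[cH:5]1`. The step drawn here, read from left to right, is a retro-Diels-Alder loss of carbon dioxide from the bicyclic adduct of a 2-pyrone and an alkyne.

The reactant is a single bicyclic molecule, and its skeleton is read by walking along the labels. Two bridgehead atoms, C10 and C2, are joined by three bridges of two atoms each. One bridge runs through C5 and C11 and carries the double bond C5-C11. A second bridge runs through C3 and C7 and carries the double bond C3-C7. The third bridge is the lactone link: C1, a carbonyl carbon, is joined by a single bond to the ring oxygen O9. Any two bridges close, with the two bridgeheads, a six-membered ring, so the drawing holds three such rings on eight ring atoms.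

The groups stand as follows. C10 carries fluorine and no hydrogen; its other three neighbours are C1, C3 and C5. C2 carries one hydrogen, and its other three neighbours are O9, C7 and C11. Next to C2 stands C11, which carries the tert-butyl group. C3, C5 and C7 each carry one hydrogen, and these stay in place through the step, as the product structure shows.

Two bonds break, C10-C1 and C2-O9, and no bond forms between atoms that were unbonded in the reactant. C1 and O9 leave with the carbonyl oxygen as carbon dioxide, in which O9-C1 rises to a double bond. The six atoms C10, C5, C11, C2, C7 and C3 stay joined in one ring, which is the benzene ring of the second product. Fluorine remains on C10 and the tert-butyl group on C11, with C5 between those two atoms. Around this ring, C10-C3, C10-C5, C7-C2 and C2-C11 gain double-bond character, while C3-C7 and C5-C11, drawn double in the reactant, become ring bonds of the same kind. How far have C10-C1 and C2-O9 come at the saddle point, and where does this step stand among its like?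

At B3LYP-D3(BJ)/def2-SVP in the gas phase: electronic energies, counted from the minimum at the reactant end of the path; a bond's progress is the share made of its change in Wiberg bond order between the path's two ends. 14.2 kcal/mol up to the saddle point, -53.6 kcal/mol from end to end of the path. The saddle point has C10-C1 at 1.77 Å (bond order 0.61) and C2-O9 at 1.91 Å (bond order 0.46). The 372 steps of its class, computed alike, have a median of 39% for how far the two breaking bonds have come at the saddle point, and eight of ten lie between 36% and 41%; here it is 39% on the mean: this step lies inside that span. Of these steps the half with a reaction energy of -53.4 kcal/mol or under has its saddle points at a median of 39%, the other half at 39%: within a point of each other: in this class the two halves do not part; this step is of the more downhill half. Three classes computed alike, in the order of their median reaction energies, each with that median and with the median of how far the bonds have come at its saddle points: this step's own class, 372 steps: -53.4 kcal/mol, 39%; 88 steps of the kind a ring closure of an alpha-diazoimine to a 1,2,3-triazole: -20.4 kcal/mol, 20%; 227 steps of the kind a loss of carbon monoxide from a pyrrole-2,3-dione to an imidoylketene: +38.0 kcal/mol, 74%. In 0 of every 100 steps of this step's class the bond that stands in C10-C1's place is further along at the saddle point than the one in C2-O9's, in 83 the other way round; in 17 the two are level or no call can be made; in this step C2-O9 is the further along. A next step of this step's class has 3 points to allow for around the class's median: eight of ten or more of its steps keep within that. At the more reliable ωB97M-V/def2-TZVP the median reaction energy for the loss of carbon monoxide from a pyrrole-2,3-dione to an imidoylketene would be about +29 kcal/mol in place of +38.0 kcal/mol.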